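Start with what the drawing `CC(=O)[CH:8]=[N+:4]=[N-:7].CC[CH:3]=[C:5](C)C>>CC[C@@H:3]1[C@H:8](C(C)=O)[N:4]=[N:7][C:5]1(C)C` puts on the reacting atoms. C8 carries an acetyl group and a hydrogen, C3 an ethyl group and a hydrogen, and C5 two methyl groups. As drawn, from left to right, this step is a 1,3-dipolar cycloaddition of a diazo compound to an alkene. What must change? C8-C3 forms and N7-C5 forms, C3-C5 drops to a single bond, and C8-N4 drops to a single bond. The product ring holds five atoms. In the transition state, the acetyl carbonyl group is s-trans to the reacting C8-N4 double bond.

How high should the climb be? The forecaster reasoned that the acetyl group would make the diazo compound an electron-poor partner. It judged the electron-rich trisubstituted alkene a reasonable match for it. It reasoned that the bond to the fully substituted C5 would bring some cost at the transition state.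

What should the energy change be at the end of the path? The forecaster argued that swapping a carbon-carbon pi bond and the cumulated bonding of the dipole for two new sigma bonds would be strongly downhill. It reasoned that lost conjugation in the diazo compound and the groups on adjacent ring positions should temper that result.

What does an energy here stand for? What follows is electronic energy at ωB97M-V/def2-TZVP on geometries from B3LYP-D3(BJ)/def2-SVP in the gas phase, with each barrier counted from the separated molecules, wherever nothing else is named.

How high is the saddle point, then? The climb comes out as a 20.7 kcal/mol barrier in electronic energy above the separated molecules at ωB97M-V/def2-TZVP//B3LYP-D3(BJ)/def2-SVP in the gas phase. The blind forecast of 20.0 kcal/mol for the barrier in electronic energy above the separated molecules at ωB97M-V/def2-TZVP//B3LYP-D3(BJ)/def2-SVP in the gas phase came out 0.7 kcal/mol too low, which counts as a hit.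

Does that figure depend on the method? One set of structures, the saddle point and the minima on both sides as optimised at B3LYP-D3(BJ)/def2-SVP, gives a barrier in electronic energy above the separated molecules in the gas phase of 16.2 kcal/mol at B3LYP-D3(BJ)/def2-SVP, 25.7 kcal/mol at B3LYP/6-31G(d), 19.2 kcal/mol at M06-2X/6-311+G(d,p), 19.1 kcal/mol at PBE0-D3(BJ)/def2-TZVP and 20.7 kcal/mol at ωB97M-V/def2-TZVP. How far does each level sit from the one that made the geometries? With B3LYP-D3(BJ)/def2-SVP as the reference, B3LYP/6-31G(d)//B3LYP-D3(BJ)/def2-SVP gives a barrier, counted from the separated molecules, that is 9.5 kcal/mol higher, in electronic energy in the gas phase. A second comparison follows: with B3LYP-D3(BJ)/def2-SVP as the reference, M06-2X/6-311+G(d,p)//B3LYP-D3(BJ)/def2-SVP gives a barrier, counted from the separated molecules, that is 3.0 kcal/mol higher, in electronic energy in the gas phase. The third reads alike in form: with B3LYP-D3(BJ)/def2-SVP as the reference, PBE0-D3(BJ)/def2-TZVP//B3LYP-D3(BJ)/def2-SVP gives a barrier, counted from the separated molecules, that is 2.9 kcal/mol higher, in electronic energy in the gas phase.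

What does a surrounding continuum do to the climb? At B3LYP-D3(BJ)/def2-SVP, in electronic energy, a conductor-like polarizable continuum model of acetonitrile in place of the gas phase raises the barrier, counted from the separated molecules, by 1.5 kcal/mol. The second model gives its own figure: at B3LYP-D3(BJ)/def2-SVP, in electronic energy, the SMD (solvation model based on density) continuum model of acetonitrile in place of the gas phase raises the barrier, counted from the separated molecules, by 1.3 kcal/mol. A change of solvent brings one further figure: at B3LYP-D3(BJ)/def2-SVP, in electronic energy, a conductor-like polarizable continuum model of toluene in place of the gas phase moves the barrier, counted from the separated molecules, by 0.8 kcal/mol: the two values count as about the same. Its partner model answers as well: at B3LYP-D3(BJ)/def2-SVP, in electronic energy, the SMD (solvation model based on density) continuum model of toluene in place of the gas phase raises the barrier, counted from the separated molecules, by 1.2 kcal/mol.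

Where does the step lead? The path delivers a -25.8 kcal/mol reaction energy in electronic energy between the minima at the two ends of the path at ωB97M-V/def2-TZVP//B3LYP-D3(BJ)/def2-SVP in the gas phase. It also shows a -17.5 kcal/mol reaction energy in electronic energy between the minima at the two ends of the path at B3LYP-D3(BJ)/def2-SVP in the gas phase. The calculation adds a -32.1 kcal/mol reaction energy in electronic energy between the separate, relaxed molecules of the two sides at ωB97M-V/def2-TZVP//B3LYP-D3(BJ)/def2-SVP in the gas phase. The blind forecast of -27.0 kcal/mol for the reaction energy in electronic energy between the separate, relaxed molecules of the two sides at ωB97M-V/def2-TZVP//B3LYP-D3(BJ)/def2-SVP in the gas phase came out 5.1 kcal/mol too high.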